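How high is the barrier to turning the amide bond in this molecule? The drawing answers the first part of that question, which is where the motion lies: `c1ccc(CC2C[CH2:5][N:2]([C:3]([CH:1]3CCN(c4cc(N5CCCCC5)ncn4)C[CH2:4]3)=[O:6])[CH2:7]C2)cc1`. A piperidine ring carries a benzyl group on the carbon opposite its nitrogen N2, and N2 is bonded to the carbonyl carbon C3. C3 is bonded in turn to C1 of a second piperidine ring, whose nitrogen holds a pyrimidine ring bearing a third piperidine ring. The moving part is C3-N2. The motion is a rotation about the carbon-nitrogen bond of a tertiary amide. The ring methylene groups C5 and C7 flank N2, and O6 is the carbonyl oxygen on C3. The numbers come from OrbMol v2, a neural network potential.

The forecaster began from the bond itself: carrying C3-N2 round to the far side only trades the ring methylene groups C7 and C5 across the carbonyl. Those two carbons looked chemically equivalent, for the benzyl-bearing ring is mirror-symmetric through the nitrogen and the carbon opposite it, with the benzyl group presumably equatorial, so start and end ought to be essentially one structure, apart from small conformational differences in remote parts, and the reaction energy ought to vanish. The barrier, in this reasoning, comes from breaking the conjugation between the nitrogen lone pair and the carbonyl, and in the gas phase nothing polar surrounds the molecule to stabilise the more polar ground-state amide, which placed the estimate in the range of a simple tertiary amide. Two features seemed to trim that estimate a little. C1 is a branched ring methine that clashes with whichever methylene lies cis to it in the planar ground state, and that strain is relieved at the twisted saddle. The dialkyl nitrogen is a good donor, yet it pyramidalises readily at the saddle, and the molecule will take the better of the two pyramidal saddles. At that saddle the partial double bond should be gone and the nitrogen pyramidal, with C3-N2 stretched to about the length of a single bond between a carbonyl carbon and an amine nitrogen.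

The energies come first. Gas-phase electronic energy is meant, and barriers count from the start. The calculation gives a climb of 17.6 kcal/mol to the saddle point. Only one starting conformer was followed. On the barrier the forecaster said 15.0 kcal/mol, which is 2.6 kcal/mol too low. The step ends 4.7 kcal/mol above its start, and that leaves 12.9 kcal/mol for the reverse step. On end minus start the forecaster said 0.0 kcal/mol, which is 4.7 kcal/mol too low. At the outset C7 stands on the side of O6, and at the finish C5 does. The drawing makes C7 and C5 equivalent: the two ends differ only in how the rest is folded.

The geometry follows the same three points. At the outset C3-N2 is 1.36 Å, at the top 1.44 Å, at the finish 1.36 Å. For the axis at the saddle point the guess was 1.45 Å, 0.01 Å too long. At the outset the dihedral angle O6-C3-N2-C5 is about 180°, at the top 63°, at the finish about 0°. The torsion O6-C3-N2-C7 moves from about -5° through -65° at the top to about 175°. At the top both groups on N2 lean toward O6, one on each face of the carbonyl plane. At the outset the sum of the three bond angles at N2 is 360°, at the top about 340°, at the finish 360°. A second saddle point, with the pyramid at nitrogen inverted, was not sought. At the top C3-O6 comes to 1.21 Å; it is 1.22 Å at the outset and 1.22 Å at the finish. At the outset C3-C1 is 1.52 Å, at the top 1.51 Å, at the finish 1.53 Å. C3-C1 turns as well on the way: at the outset the torsion angle O6-C3-C1-C4 is about -20°, at the top 117°, at the finish about 120°. The potential learned from ωB97M-V/def2-TZVPD.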